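A forecaster working blind would see the structures, the bonds that change, the level and the medium, and would see no number of the calculation. It would have no energy, no length and no charge to lean on, and it would have to reason from the drawing alone.

The step as drawn: `COC(=O)[C:5](/[CH:1]=[N:3]/CC(C)C)=[N+:7]=[N-:9]>>COC(=O)[c:5]1[cH:1][n:3](CC(C)C)[n:9][n:7]1`. As drawn, from left to right, this step is a ring closure of an alpha-diazoimine to a 1,2,3-triazole.

Reading the left side along the chain, for my own later use. C5 carries the ester group and the diazo unit, with N7 as the central nitrogen bearing the formal plus charge and N9 as the terminal nitrogen bearing the formal minus charge. C5 is also joined to C1, the imine carbon with its one hydrogen. C1 is double-bonded to N3, and N3 carries the isobutyl group. The chain N3, C1, C5, N7, N9 has its two ends at N3 and N9, so joining them closes a ring. The drawn product `COC(=O)[c:5]1[cH:1][n:3](CC(C)C)[n:9][n:7]1` has a ring of five atoms. The one bond that forms as drawn is N3-N9, and nothing breaks.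

The forecaster reasoned that the lone pair on N3 would attack N9. It reasoned that the carbon framework would hold the two ends close, given a rotation about C1-C5. The forecaster judged that the plain alkyl group on N3 would leave that lone pair available. The forecaster assumed that the barrier would include the cost of adopting the reactive conformation. It reasoned that the reactant would be stable and that the gain from the new ring would come late. The forecaster pictured the new bond at the saddle point as long and partly formed, and it expected a low bond order there. The forecaster concluded that the geometry would resemble the reactant more than the product, and that the transition state would be early.

Now the calculation. Before any energy, the convention: the level is ωB97M-V/def2-TZVP//B3LYP-D3(BJ)/def2-SVP in the gas phase and the energies are given in free energy (low modes after Grimme, 1 atm), unless something else is named; a barrier is counted from the reactant at its lowest located minimum.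

Closing the ring from `COC(=O)C(/C=N/CC(C)C)=[N+]=[N-]` costs a 9.8 kcal/mol barrier in free energy (low modes after Grimme, 1 atm) above the reactant at its lowest located minimum at ωB97M-V/def2-TZVP//B3LYP-D3(BJ)/def2-SVP in the gas phase. The blind forecast of 24.0 kcal/mol for the barrier in free energy (low modes after Grimme, 1 atm) above the reactant at its lowest located minimum at ωB97M-V/def2-TZVP//B3LYP-D3(BJ)/def2-SVP in the gas phase was 14.2 kcal/mol too high. Comparing the two ends of the step, the calculation has a -18.9 kcal/mol reaction energy in free energy (low modes after Grimme, 1 atm) between the separate, relaxed molecules of the two sides at ωB97M-V/def2-TZVP//B3LYP-D3(BJ)/def2-SVP in the gas phase.

Next, the bond that the drawing says must form. The optimised structure has N3-N9 measuring 2.27 Å at the transition state. The forecast of 2.05 Å for N3-N9 was 0.22 Å too short. The ring itself has N3-N9 measuring 1.35 Å at the product end of the path.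

On to charges and bond orders. The charges are IAO charges and the bond orders are of Wiberg's kind, in the IAO basis, at B3LYP-D3(BJ)/def2-SVP. One pair of charges is -0.30 e on N3 at the reactant end of the path beside -0.25 e on N3 at the transition state. The other pair is -0.04 e on N9 at the reactant end of the path beside -0.02 e on N9 at the transition state.

How far has the new bond come? The calculation reports a bond order of 0.31 for N3-N9, and N3-N9 has covered 22% of the way to its product bond order. The neighbours along the chain have a bond order of 1.14 for C1-C5, a bond order of 1.78 for N3-C1 and a bond order of 2.26 for N7-N9. Along the path the bonds change in one stage. For the position of the saddle point on the path: the blind forecast that the transition state would be early holds: the saddle point is early.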